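At the reactant end of the path stands `C[C:8](C)=[N:6][CH2:1][CH:5](N)[OH:4]`, a single chain with every bond still as drawn. C8 carries two methyl groups and is doubly bonded to N6. N6 is joined to the methylene carbon C1, and C1 to C5, which bears an amino group and the hydroxyl oxygen O4 with its hydrogen H4. The products are `N[CH:5]=[O:4]` and `C[CH:8](C)[N:6]=[CH2:1]`. Reading one side against the other gives the list of changes. H4 leaves oxygen, so that O4-H4 breaks. It arrives at the imine carbon, so that C8-H4 forms. The chain parts where C5-C1 breaks. Around these three events the multiple bonds shift: C5-O4 rises to a double bond, C1-N6 rises to a double bond, and C8-N6 drops to a single bond. The atoms involved, C8, N6, C1, C5, O4 and H4, form a ring of six atoms at the transition state.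

The drawn structures leave several things open. How high is the barrier? Where along the path does the transition state lie? How far has each of the three forming or breaking bonds come when the saddle point is reached? Does the path hold an intermediate?

Two conventions are needed for what follows. For the bonding descriptors, bond orders are Wiberg bond orders in the IAO basis and charges are IAO charges. For the energies, what follows is electronic energy at B3LYP-D3(BJ)/def2-SVP in the gas phase wherever nothing else is named, with each barrier counted from the minimum at the reactant end of the path.

The place to look at the start of the stretch is the distance from H4 to C8, set beside the carbon-carbon link of the chain: at 1% of the stretch of the path in which the bonds change the electronic energy at B3LYP-D3(BJ)/def2-SVP in the gas phase is 11.5 kcal/mol above the minimum at the reactant end of the path, with C8-H4 at 2.05 Å (bond order 0.03), O4-H4 at 0.97 Å (0.82), C5-C1 at 1.72 Å (0.86).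

The next matter is the saddle point itself. In the calculation, the transition state comes at 46% of the stretch of the path in which the bonds change, and judged by how far the bond changes have come, the transition state is central. As to the relative progress of the bonds there, C5-C1 is further along than O4-H4 at the transition state. Likewise, at the transition state, C8-H4 is less advanced than C5-C1. The midpoints of the individual changes can be located on the same scale: C5-C1 is half changed at 40% of the stretch of the path in which the bonds change, while O4-H4 is half changed at 49% of that stretch and C8-H4 is half changed at 50% of that stretch. On the question of an intermediate, the path runs in one stage.

The height of the saddle point comes out as a barrier in electronic energy above the minimum at the reactant end of the path at B3LYP-D3(BJ)/def2-SVP in the gas phase that comes to 37.9 kcal/mol. A single-point evaluation on the same geometries yields a barrier in electronic energy above the minimum at the reactant end of the path at ωB97M-V/def2-TZVP//B3LYP-D3(BJ)/def2-SVP in the gas phase that comes to 48.3 kcal/mol. The two values are given side by side, and which of them lies nearer the truth is a matter that this case alone does not decide.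

What remains is the product end, where the points of interest are the separation of the two fragments and the position of H4 on its new carbon: at 98% of the stretch of the path in which the bonds change the electronic energy at B3LYP-D3(BJ)/def2-SVP in the gas phase is 6.4 kcal/mol above the minimum at the reactant end of the path, with C8-H4 at 1.10 Å (bond order 0.84), O4-H4 at 1.78 Å (0.05), C5-C1 at 2.71 Å (0.03).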